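`CS(=O)(=O)/[CH:4]=[CH:7]/[CH:2]=[CH2:9].NC(=O)[CH:3]=[CH2:1]>>CS(=O)(=O)[C@H:4]1[CH:7]=[CH:2][CH2:9][CH2:1][C@@H:3]1C(N)=O`

`FC(F)(F)/[CH:4]=[CH:7]/[CH:2]=[CH2:9].NC(=O)[CH:3]=[CH2:1]>>NC(=O)[C@H:3]1[C@H:4](C(F)(F)F)[CH:7]=[CH:2][CH2:9][CH2:1]1`

Taken from left to right as drawn, the one reaction is a Diels-Alder reaction and so is the other.

The single change between the two structures is the group on C4: the methylsulfonyl member carries a methylsulfonyl group there, the trifluoromethyl member a trifluoromethyl group. The left-hand side of each reaction holds two molecules. One is an open chain of four carbons, C9, C2, C7 and C4, with the double bonds C9-C2 and C7-C4 joined by the single bond C2-C7. The other has the double bond C1-C3, with a carbamoyl group on C3. The right-hand side of each reaction holds one molecule, a six-membered ring of C1, C3, C4, C7, C2 and C9. In both members two bonds form, C9-C1 and C4-C3, and neither stands on the left-hand side. C9-C2, C7-C4 and C1-C3 each drops to a single bond, and C2-C7 rises to a double bond. On the left-hand side the changed group stands on C4, the end of the chain, an atom that is one end of the new bond C4-C3 and of C7-C4. On the right-hand side it stands on the same atom, now a ring carbon bonded to C3, which bears the carbamoyl group.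

A difference of 1.0 kcal/mol or less is too close to call; above that, the lower reaction energy is the more negative or less positive one; one definition serves both members: right-hand side less left-hand side, taken between the separate, relaxed molecules of the two sides; the four reaction energies are computed at B3LYP-D3(BJ)/def2-SVP for the gas phase; the structures of reactants and products were optimised once, at B3LYP-D3(BJ)/def2-SVP, and their harmonic frequencies come from that level too; in the free energies the temperature is 298.15 K and each molecule is an ideal gas at 1 atm; where two molecules become one, the free motion of two is traded for vibration in one, and the entropy so lost puts the reaction energy in free energy above the electronic one.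

Taken in electronic energy, the reaction energy is -53.6 kcal/mol in the methylsulfonyl member's case and -48.8 kcal/mol in the trifluoromethyl member's; the two differ by 4.8 kcal/mol, with the methylsulfonyl member the lower.

The methylsulfonyl member has a reaction energy of -33.2 kcal/mol in free energy, the trifluoromethyl member one of -28.9 kcal/mol: a difference of 4.3 kcal/mol, and the methylsulfonyl member lies lower.

The trifluoromethyl member's reaction energy less the methylsulfonyl member's equals the energy of an exchange on paper, in which the trifluoromethyl member's reaction runs forwards and the methylsulfonyl member's backwards.

The methylsulfonyl member's reaction energy shifts by +20.4 kcal/mol between electronic energy and free energy; the trifluoromethyl member's shifts by +19.9 kcal/mol; the difference reads +4.8 kcal/mol in electronic energy and +4.3 kcal/mol in free energy and so changes by 0.5 kcal/mol.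

Within the class (3,577 counted pairs from 3,821 reactions), this change of the kind of energy shifts a reaction energy by 18.9 kcal/mol and the difference within a pair by 0.4 kcal/mol, median sizes; in eight pairs out of ten the difference changes by at most 0.8 kcal/mol; 2,301 pairs can be ranked in electronic energy, and in free energy the ranking is unchanged in 2,071, reversed in none and lost, as too close, in 230; this pair is part of that count.

On a further pair from this class, carry the difference in electronic energy over unchanged; eight times out of ten the difference in free energy lies within 0.8 kcal/mol of that; the ranking is kept in 2,071 of 2,301 ranked pairs; the 0.4 kcal/mol of a difference compares with 18.9 kcal/mol for a reaction energy on its own: at least double; what is measured is the change of the kind of energy, not the error of the harmonic treatment.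

Carried over unchanged, this pair's difference would be off by 0.5 kcal/mol, within the 0.8 kcal/mol allowed; the methylsulfonyl member stays the lower member, in electronic energy and in free energy.

How often such an estimate holds was counted on some computed cases of the class; for further cases it may hold less often.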